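The bonds that have to be broken in `CCO[C:7]1=[CH:4][C@H:10]2[CH2:2][CH2:9][C@@H:3]1[C:5](C#N)=[C:8]2C#N>>CCO[c:7]1[cH:4][cH:10][c:8](C#N)[c:5](C#N)[cH:3]1.[CH2:2]=[CH2:9]` are C10-C2 and C3-C9, and the bonds that have to be made are multiple bonds between atoms already joined: C2-C9, C10-C4, C10-C8, C7-C3 and C3-C5. As drawn, from left to right, this step is a retro-Diels-Alder loss of an alkene from a bicyclooctadiene to an arene.

The reactant `CCO[C:7]1=[CH:4][C@H:10]2[CH2:2][CH2:9][C@@H:3]1[C:5](C#N)=[C:8]2C#N` is a bicyclic diene with two bridgehead carbons, C10 and C3, each bearing one hydrogen. Three bridges of two carbons join these bridgeheads. One bridge is the C4-C7 double bond: C4 bears a hydrogen and is bonded to C10, and C7 bears the ethoxy group and is bonded to C3. Another bridge is the C5-C8 double bond, with a cyano group on each carbon; C5 is bonded to C3 and C8 to C10. The remaining bridge is the saturated C2-C9 unit, two methylene groups, with C2 bonded to C10 and C9 bonded to C3. The two unsaturated bridges and the bridgeheads make up a six-membered ring of C7, C4, C10, C8, C5 and C3. Breaking C10-C2 and C3-C9 detaches the saturated bridge.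

The products are ethylene `[CH2:2]=[CH2:9]`, in which C2-C9 rises to a double bond, and `CCO[c:7]1[cH:4][cH:10][c:8](C#N)[c:5](C#N)[cH:3]1`, a benzene ring carrying the ethoxy group on C7 and the cyano groups on C5 and C8. C10 and C3 each keep their hydrogen and now bear ring bonds alone: C10-C4, C10-C8, C7-C3 and C3-C5 gain double-bond character, and C4-C7 and C5-C8 become bonds of the arene.

On geometries from B3LYP-D3(BJ)/def2-SVP throughout: electronic energies in the gas phase, with barriers from the reactant at its lowest located minimum. This step's barrier reads 35.6 kcal/mol at M06-2X/def2-TZVP and 38.8 kcal/mol at ωB97M-V/def2-TZVP, a move by +3.2 kcal/mol. In its class, 111 steps computed alike, the same change comes to +3.2 kcal/mol in the median and to between +2.9 kcal/mol and +3.6 kcal/mol in eight of ten: this step lies inside that span. For a next step of this class computed alike: add the class's median to the barrier at M06-2X/def2-TZVP and allow for 0.4 kcal/mol: in eight of ten or more of these steps the sum lay that near the barrier at ωB97M-V/def2-TZVP. For this step the sum is 38.8 kcal/mol and the barrier at ωB97M-V/def2-TZVP 38.8 kcal/mol: 0.0 kcal/mol apart, within the allowance; without the median added the miss is 3.2 kcal/mol; this step is one of the 111 steps counted.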